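Which groups sit where? I start from the drawing: `COC(=O)O[C:2]1=[CH:7][CH2:6][CH:3]=[C:1](C)[CH2:8]1>>COC(=O)O[c:2]1[cH:7][cH:6][cH:3][c:1](C)[cH:8]1.[H][H]`. C1 carries the methyl group. C2 carries the oxygen of the carbonate group. Both of these carbons flank C8, and C8 holds H8. C6 holds H6 and stands across the ring, between C7 and C3. Those two neighbours bear only hydrogen. The ring has six atoms. C7-C2 and C1-C3 are drawn double, and C6 and C8 are the two saturated ring carbons.

As drawn, from left to right, this step is a loss of dihydrogen from a cyclohexa-1,4-diene to an arene.

What has to change? H6-C6 breaks. C8-H8 breaks. H6-H8 forms. Two bonds break and one forms, all in the same step.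

I commit to no number of my own. I set down the forecaster's line instead. The forecaster judged the methyl and carbonate groups to be spectators. The forecaster assumed the step to be essentially that of the unsubstituted diene. The forecaster reasoned that H6-C6 and C8-H8 would have to stretch a long way before H6-H8 and the new ring paid back. The forecaster thought ring formation strongly favorable. It expected the step to run only slightly downhill, with two bonds to carbon traded for one between the hydrogens.

Now I need an energy, so I settle the terms: here the level is ωB97M-V/def2-TZVP//B3LYP-D3(BJ)/def2-SVP in the gas phase, energies are told in electronic energy and a barrier is measured from the reactant at its lowest located minimum, save where something else is named. The climb to the saddle point comes out as a 53.8 kcal/mol barrier in electronic energy above the reactant at its lowest located minimum at ωB97M-V/def2-TZVP//B3LYP-D3(BJ)/def2-SVP in the gas phase. On that height: the blind forecast of 47.0 kcal/mol for the barrier in electronic energy above the reactant at its lowest located minimum at ωB97M-V/def2-TZVP//B3LYP-D3(BJ)/def2-SVP in the gas phase proved 6.8 kcal/mol too low.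

What do other levels give? With the saddle point and the minima on both sides kept as optimised at B3LYP-D3(BJ)/def2-SVP, the barrier in electronic energy above the reactant at its lowest located minimum in the gas phase comes to 49.2 kcal/mol at B3LYP-D3(BJ)/def2-SVP, 54.3 kcal/mol at M06-2X/6-311+G(d,p), 55.4 kcal/mol at M06-2X/6-31G(d), 49.7 kcal/mol at PBE0-D3(BJ)/def2-TZVP and 53.8 kcal/mol at ωB97M-V/def2-TZVP.

I take the shifts against the geometry's own level one at a time. Set against B3LYP-D3(BJ)/def2-SVP, M06-2X/6-311+G(d,p)//B3LYP-D3(BJ)/def2-SVP raises the barrier, counted from the reactant at its lowest located minimum, by 5.1 kcal/mol; both barriers are in electronic energy in the gas phase. Then the next one. Set against B3LYP-D3(BJ)/def2-SVP, M06-2X/6-31G(d)//B3LYP-D3(BJ)/def2-SVP raises the barrier, counted from the reactant at its lowest located minimum, by 6.2 kcal/mol; both barriers are in electronic energy in the gas phase. One more remains. Set against B3LYP-D3(BJ)/def2-SVP, PBE0-D3(BJ)/def2-TZVP//B3LYP-D3(BJ)/def2-SVP moves the barrier, counted from the reactant at its lowest located minimum, by 0.5 kcal/mol: the two values count as about the same; both barriers are in electronic energy in the gas phase.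

Now I swap the medium. At B3LYP-D3(BJ)/def2-SVP, in electronic energy, a conductor-like polarizable continuum model of acetonitrile in place of the gas phase moves the barrier, counted from the reactant at its lowest located minimum, by 0.6 kcal/mol: the two values count as about the same. At B3LYP-D3(BJ)/def2-SVP, in electronic energy, the SMD (solvation model based on density) continuum model of acetonitrile in place of the gas phase moves the barrier, counted from the reactant at its lowest located minimum, by 0.8 kcal/mol: the two values count as about the same. The other solvent gets the same test. At B3LYP-D3(BJ)/def2-SVP, in electronic energy, a conductor-like polarizable continuum model of toluene in place of the gas phase moves the barrier, counted from the reactant at its lowest located minimum, by 0.3 kcal/mol: the two values count as about the same. At B3LYP-D3(BJ)/def2-SVP, in electronic energy, the SMD (solvation model based on density) continuum model of toluene in place of the gas phase moves the barrier, counted from the reactant at its lowest located minimum, by 0.6 kcal/mol: the two values count as about the same.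

Where does the step lead? I look at the far end of the path. The calculation shows a 2.1 kcal/mol reaction energy in electronic energy between the minima at the two ends of the path at ωB97M-V/def2-TZVP//B3LYP-D3(BJ)/def2-SVP in the gas phase. The geometry's own level gives a -0.1 kcal/mol reaction energy in electronic energy between the minima at the two ends of the path at B3LYP-D3(BJ)/def2-SVP in the gas phase. I pull the products apart. The calculation reaches a 4.6 kcal/mol reaction energy in electronic energy between the separate, relaxed molecules of the two sides at ωB97M-V/def2-TZVP//B3LYP-D3(BJ)/def2-SVP in the gas phase. The blind forecast of -2.0 kcal/mol for the reaction energy in electronic energy between the separate, relaxed molecules of the two sides at ωB97M-V/def2-TZVP//B3LYP-D3(BJ)/def2-SVP in the gas phase proved 6.6 kcal/mol too low.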